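Look at the reactant `C[N:8]1[C:9](=O)C[C:2](O)=[C:3]1N` before anything else, and ask what sits on the reacting atoms. You see a ring of five atoms. N8 carries a methyl group and is bonded to two ring carbons, C9 and C3. C9 is a carbonyl carbon, and a methylene group links it to C2. C2 bears a hydroxyl group and is drawn with a double bond to C3, which carries an amino group. Now look at the product `C/[N:8]=[C:3](\N)[C:2]1(O)C[C:9]1=O`. There C2, the methylene carbon and C9 make a ring of three atoms, and C3 stands outside that ring.

Which bonds must change? C9-C2 forms. N8-C9 breaks. N8-C3 rises to a double bond, and C3-C2 drops to a single bond. The four reacting atoms form a ring of four in the transition state.

What would one expect from the drawings alone? The forecaster reasoned that the hydroxyl group and the enamine unit should let C2 attack the carbonyl carbon, though it was mistaken about the hydroxyl group, whose π donation enriches C3 rather than C2. It reasoned that N8 would leave only once the new carbon-carbon bond had developed. The forecaster therefore expected a bond-forming stage and then a bond-breaking stage within one passage over the transition state. The forecaster thought that the product should lie above the reactant, so that the transition state would sit toward the product side. It expected the climb to be costly, since the amide stabilization would be given up while a three-membered ring is built.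

Now walk along the path with me. Two conventions come at the start: charges are IAO charges and bond orders are Wiberg bond orders in the IAO basis, and energies are given in electronic energy at B3LYP-D3(BJ)/def2-SVP in the gas phase, unless something else is named, and a barrier is counted from the minimum at the reactant end of the path.

Where do C9 and its two partners stand in the middle of the stretch? The calculation finds that at 49% of the stretch of the path in which the bonds change the electronic energy at B3LYP-D3(BJ)/def2-SVP in the gas phase is 48.3 kcal/mol above the minimum at the reactant end of the path, with C9-C2 at 2.11 Å (bond order 0.14), N8-C9 at 1.78 Å (0.67). Keep your eye on the same two distances, and on the energy, as you move on toward the product end. There the calculation finds that at 75% of that stretch the energy is 65.1 kcal/mol, with C9-C2 at 1.76 Å (bond order 0.57), N8-C9 at 2.12 Å (0.28).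

Where does the transition state lie? According to the calculation, the transition state lies at 73% of the stretch of the path in which the bonds change. On its position: the blind forecast that the transition state would be late holds: judged by how far the bond changes have come, the transition state is late.

How high is the climb? The calculation gives a barrier of 65.4 kcal/mol in electronic energy above the minimum at the reactant end of the path at B3LYP-D3(BJ)/def2-SVP in the gas phase. On the same geometries it gives a barrier of 66.3 kcal/mol in electronic energy above the minimum at the reactant end of the path at ωB97M-V/def2-TZVP//B3LYP-D3(BJ)/def2-SVP in the gas phase. On the height: the blind forecast of 50.0 kcal/mol for the barrier in electronic energy above the minimum at the reactant end of the path at B3LYP-D3(BJ)/def2-SVP in the gas phase came out 15.4 kcal/mol too low.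

Do the two bonds at C9 change one by one? Take each in turn. For the bond that forms, C9-C2 reaches half of its change at 70% of the stretch of the path in which the bonds change. For the bond that breaks, N8-C9 reaches half of its change at 56% of that stretch. On the sequence: the blind forecast that C9-C2 would change before N8-C9 along the path has the numbers leaning against it: they put N8-C9 ahead, though not by enough on every measure for a firm call.

And the form of the path as a whole? Here the forecast that the path would run in two stages does not hold: the path has a single stage.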